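`CC(=O)c1cccc(-[c:2]2[n:8][s:5][c:9](=O)[o:3]2)c1>>CC(=O)c1cccc([C:2]#[N+:8][S-:5])c1.O=[C:9]=[O:3]`

`O=[c:9]1[o:3][c:2](-c2cccc(C3CC3)c2)[n:8][s:5]1>>O=[C:9]=[O:3].c1cc(C2CC2)cc([C:2]#[N+:8][S-:5])c1`

The two reactions drawn here belong to one class: read from left to right, each is a loss of carbon dioxide from a 1,3,4-oxathiazol-2-one to a nitrile sulfide.

The two structures differ in one group: the acetyl member carries an acetyl group where the cyclopropyl member carries a cyclopropyl ring, and every other atom of the drawings is common to both. That group stands on a benzene ring, at the meta position relative to the ring carbon that bears the heterocycle. It sits on neither a reacting atom nor an atom next to one: the benzene ring lies between it and C2, and no bond of the benzene ring or of the group is drawn as changing. The heterocycle in each member is a five-membered ring, running C2, N8, S5, C9, O3 and back to C2; C2 holds the aryl substituent, and C9 holds a carbonyl oxygen outside the ring. In both reactions two bonds of this ring break, C2-O3 and S5-C9, and no new bond forms between atoms that were apart. The ring opens into two fragments. One is carbon dioxide, in which C9 keeps its carbonyl oxygen and C9-O3 rises to a double bond. The other is the nitrile sulfide, still bearing the substituted benzene ring: C2 and N8 are drawn with a triple bond, N8 with a formal positive charge, and S5, now terminal, with a formal negative charge.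

No lower barrier is named where the two lie within 1.0 kcal/mol; the numbers compared are barriers at B3LYP-D3(BJ)/def2-SVP in the gas phase; both kinds of energy rest on the geometries computed at B3LYP-D3(BJ)/def2-SVP, and the harmonic frequencies are computed there too; the two barriers have one kind of zero: the reactant at its lowest located minimum; the free energies are for 298.15 K, each molecule taken as an ideal gas at 1 atm.

In electronic energy one finds a barrier of 34.7 kcal/mol for the acetyl member and of 33.3 kcal/mol for the cyclopropyl member; the gap is 1.4 kcal/mol, and the lower barrier is the cyclopropyl member's.

In free energy the calculation gives 31.3 kcal/mol for the acetyl member and 30.0 kcal/mol for the cyclopropyl member: the cyclopropyl member has the lower one, by 1.3 kcal/mol.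

The barriers move by -3.4 kcal/mol for the acetyl member and by -3.3 kcal/mol for the cyclopropyl member between electronic energy and free energy; with its sign, as the cyclopropyl member's barrier less the acetyl member's, the gap reads -1.4 kcal/mol and then -1.3 kcal/mol: a move of 0.1 kcal/mol.

Over 189 counted pairs, made of 157 reactions of this class, a gap moves by 0.2 kcal/mol in the median where a barrier moves by 3.3 kcal/mol (sizes alone), and by 0.5 kcal/mol or less in eight pairs of ten; counted over the 73 pairs whose gap is called in electronic energy: the same order in free energy in 64, the other order in none, too close to call in 9; the count holds this pair too.

For a further pair of this class, the estimate of the gap in free energy is the gap in electronic energy, to within 0.5 kcal/mol in eight cases of ten; the barriers themselves move at least twice as far: 3.3 kcal/mol in the median against 0.2 kcal/mol; how true the harmonic treatment is lies outside these numbers.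

For this pair the gap's move is 0.1 kcal/mol: within the 0.5 kcal/mol of eight in ten; the order of the two holds, with the cyclopropyl member the lower in electronic energy as in free energy.

How often such an estimate holds was counted on some computed cases of the class; for further cases it may hold less often.

The electronic barriers are better taken from ωB97M-V/def2-TZVP, which on the same geometries gives 42.3 kcal/mol for the acetyl member and 40.7 kcal/mol for the cyclopropyl member.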